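An ethyl group on one side, a fluorine and a methyl ester group on the other: these are the groups at the reacting atoms of `CC[C:7]#[N+:9][O-:3].COC(=O)[C:8](F)=[CH2:6]>>CC[C:7]1=[N:9][O:3][CH2:6][C@@:8]1(F)C(=O)OC`. The step drawn here, read from left to right, is a 1,3-dipolar cycloaddition of a nitrile oxide to an alkene.

One reactant, `CC[C:7]#[N+:9][O-:3]`, holds a chain of three reacting atoms, C7, N9 and O3. C7 carries the ethyl group and is drawn triple-bonded to N9. N9 bears a formal positive charge, and O3, singly bonded to N9 and terminal, bears a formal negative charge. The other reactant, `COC(=O)[C:8](F)=[CH2:6]`, has its carbon-carbon double bond between C8 and C6. C6 is a methylene end with two hydrogens and no other substituent. C8 bears the fluorine and the ester group, whose carbonyl carbon is joined directly to C8 and whose single-bonded oxygen carries the methyl group. Both substituents of the alkene thus stand on one carbon, C8.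

Two bonds form. C7-C8 joins the carbon of the nitrile oxide to the substituted alkene carbon, and O3-C6 joins the oxygen to the methylene end. C8-C6 drops to a single bond. C7-N9, drawn triple in the reactant, is drawn double in the product, and the formal charges on N9 and O3 are gone. N9-O3 is drawn single on both sides. At the saddle point the reacting atoms form a ring of five atoms. The product, `CC[C:7]1=[N:9][O:3][CH2:6][C@@:8]1(F)C(=O)OC`, holds a new ring of five atoms with its nitrogen and oxygen adjacent. C8, now joined to C7 and C6, keeps the fluorine and the ester group and is a stereocentre, drawn in one configuration.

Gas phase, electronic energies, barriers from the separated molecules; the geometries come from B3LYP-D3(BJ)/def2-SVP. 16.0 kcal/mol at M06-2X/def2-TZVP, 12.9 kcal/mol at ωB97M-V/def2-TZVP: this step's barrier moves by -3.1 kcal/mol between the two. In its class, 1,453 steps computed alike, the same change comes to -3.1 kcal/mol in the median and to between -3.7 kcal/mol and -2.2 kcal/mol in eight of ten: this step lies inside that span. A next step of this class computed alike: its barrier at M06-2X/def2-TZVP plus the class's median, give or take 0.9 kcal/mol, is what to expect at ωB97M-V/def2-TZVP: it held in eight of ten or more of these steps. Tried on this step: 12.9 kcal/mol expected, 12.9 kcal/mol found at ωB97M-V/def2-TZVP: off by 0.0 kcal/mol, inside the allowance.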